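Which bonds have to be made and broken in `COc1ccc(/[N:6]=[CH:4]/[CH:7]=[CH:5]\[O:2][C:9](C)=O)cc1>>COc1ccc([N:6](/[CH:4]=[CH:7]\[CH:5]=[O:2])[C:9](C)=O)cc1`, and what are the two molecules?

N6-C9 has to be made and O2-C9 has to be broken. As drawn, from left to right, this step is a 1,5-shift of an acyl group from oxygen to nitrogen.

Read the reactant along its chain of five atoms: N6, C4, C7, C5, O2. N6 is an imine nitrogen: it carries a para-methoxyphenyl group and is double-bonded to C4. C4 is joined by a single bond to C7, and C7 is double-bonded to C5. Each of these three chain carbons carries one hydrogen. C5 bears O2, drawn on the same side of that double bond as C4. O2 is the ester oxygen of an enol acetate, and its partner C9 is the carbonyl carbon of the acetyl group, with a methyl group and a carbonyl oxygen of its own.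

The product is an amide. N6 has three single bonds there, to the para-methoxyphenyl group, to C4 and to C9, and C9 is the amide carbonyl carbon. Along the chain, N6-C4 drops to a single bond, C4-C7 rises to a double bond, C7-C5 drops to a single bond, and C5-O2 rises to a double bond. O2 is the aldehyde oxygen of the product, on C5, and N6 and C5 are drawn on the same side of the double bond between C4 and C7.

No structure was relaxed in a solvent model: each such model acts on the gas-phase geometries as they are; the zero of every barrier is the reactant at its lowest located minimum; barriers are told in electronic energy, at B3LYP-D3(BJ)/def2-SVP. This step has a barrier of 12.8 kcal/mol in the gas phase and one of 12.6 kcal/mol in a conductor-like polarizable continuum model of toluene; that makes a shift of -0.2 kcal/mol. In the class as counted, 155 steps, the shift of the barrier has -0.9 kcal/mol as its median and -1.5 kcal/mol to -0.2 kcal/mol as the span of eight in ten; this step is one of the counted; it lies at the upper edge of that span. Where a further step of this class comes in, the class's rule gives that step's barrier in the conductor-like model of toluene as the one in the gas phase less 0.9 kcal/mol, the margin being 0.7 kcal/mol (so far does the span reach from its median); the margin is as wide as the shift scatters in the class and says nothing of a model's accuracy; at 0.7 kcal/mol the margin is over half of the median's 0.9 kcal/mol: the rule says which way the barrier shifts rather than how far. On the present step 12.8 kcal/mol less 0.9 kcal/mol comes out at 11.9 kcal/mol, and the calculation in the conductor-like model of toluene has 12.6 kcal/mol, so that 0.7 kcal/mol lies between the two, inside the margin; without the 0.9 kcal/mol of the rule the gap is 0.2 kcal/mol, the smaller of the two: here the 0.9 kcal/mol takes the estimate further off.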